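Which groups sit on the reacting atoms and next to them? The reaction as drawn is `O=[N+]([O-])c1cccc([C@H:2]2[CH:8]=[CH:4][CH2:5][S@:3](=O)[O:1]2)c1>>O=[N+]([O-])c1cccc(/[CH:2]=[CH:8]/[CH:4]=[CH2:5])c1.O=[S:3]=[O:1]`.

As drawn, from left to right, this step is a retro-hetero-Diels-Alder loss of sulfur dioxide from a sultine to a diene.

What does the sultine carry at those atoms? Its six-membered ring runs O1, C2, C8, C4, C5, S3 and back to O1. C2 holds one hydrogen and a phenyl ring, and that phenyl ring has a nitro group meta to C2. C8 and C4 each hold one hydrogen and are joined by the ring's double bond. C5 is a methylene group between C4 and S3. S3 holds the ring oxygen O1 and a second oxygen, drawn doubly bonded and outside the ring. C2 and S3 are both drawn with a defined configuration.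

Which bonds are lost? Two bonds break, C5-S3 and C2-O1, and both lie in the ring. No pair of atoms that was apart becomes bonded.

Which bonds change their order? C5-C4 rises to a double bond, and so does C8-C2, while C4-C8 drops to a single bond. O1-S3 rises to a double bond.

What is new in the products? One is an open chain of four carbons with two double bonds, with a terminal methylene at C5 and the nitrophenyl ring at C2, drawn trans across C8-C2. The other is a separate molecule in which S3 holds two doubly bonded oxygens.

What shape do the reacting atoms take on the way? At the saddle point they form a ring of six atoms, and the shape is exo.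

Counted from the reactant at its lowest located minimum: electronic energies, gas phase, geometries from B3LYP-D3(BJ)/def2-SVP throughout.

At B3LYP-D3(BJ)/def2-SVP this step's barrier is 15.9 kcal/mol, at B3LYP-D3(BJ)/def2-TZVP 11.6 kcal/mol: a move by -4.3 kcal/mol.

In its class, 78 steps computed alike, the same change comes to -4.6 kcal/mol in the median and to between -5.3 kcal/mol and -3.2 kcal/mol in eight of ten: this step lies inside that span.

The barrier at B3LYP-D3(BJ)/def2-SVP with the class's median added came within 1.4 kcal/mol of the barrier at B3LYP-D3(BJ)/def2-TZVP in eight of ten or more of these steps: allow for as much on a next step of the class.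

On this step itself 15.9 kcal/mol with the median added gives 11.3 kcal/mol, 0.3 kcal/mol from the 11.6 kcal/mol at B3LYP-D3(BJ)/def2-TZVP: within that allowance.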